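Look at the reaction as drawn and ask what sits on each reacting atom: `C/[N:3]=[N+:7](\C)[N-:9]C(=O)C(F)(F)F.C[C:2](CC#N)=[CH2:4]>>C[N:3]1[N:7](C)[N:9](C(=O)C(F)(F)F)[CH2:4][C@@:2]1(C)CC#N`. The step drawn here, read from left to right, is a 1,3-dipolar cycloaddition of an azimine to an alkene. Start with the azimine. What do you find on its three nitrogens? N3 carries a methyl group and a double bond to N7. N7, the middle atom, carries a second methyl group and the formal positive charge. N9 carries the formal negative charge and a trifluoroacetyl group, whose carbonyl carbon is the atom attached to N9. Now turn to the alkene. What do you find at its two carbons? C4 is a methylene end, doubly bonded to C2, and C2 carries a methyl group and a cyanomethyl group. Which end meets which? You can read that off the labels in the product. N3, the end with the methyl group, meets C2, the carbon with the two substituents, so N3-C2 forms. N9, the end with the trifluoroacetyl group, meets the methylene end C4, so N9-C4 forms. What becomes of the two double bonds? N3-N7 drops to a single bond, and C2-C4 drops to a single bond. And the formal charges? The product carries none. Its new ring has five members: three nitrogens in a row and two carbons. You will also see that C2 is now a stereocentre, drawn with one defined configuration. One level serves throughout, B3LYP-D3(BJ)/def2-SVP, and the energies are electronic; nothing was optimised in a solvent model: the gas-phase geometries are kept, and the energy in such a model is computed on them as they are; a barrier is counted from the separated molecules. This step's numbers are for its endo transition state. For this step a barrier of 11.0 kcal/mol in a conductor-like polarizable continuum model of acetonitrile stands beside one of 10.5 kcal/mol in the SMD (solvation model based on density) continuum model of acetonitrile: the change of model shifts the barrier by -0.5 kcal/mol. In the class as counted, 224 steps, the median of the shifts is -0.7 kcal/mol, and -1.2 kcal/mol to -0.3 kcal/mol is the span of eight in ten; this step belongs to those counted and lies within that span. For a further step that belongs to this class, to get the barrier in the SMD model of acetonitrile, take 0.7 kcal/mol off the one in the conductor-like model of acetonitrile, plus or minus 0.5 kcal/mol (so far does the span reach from its median); no error of a continuum model is in that margin, only the spread of the shift; with 0.5 kcal/mol of margin on 0.7 kcal/mol, eight cases of ten share the sign of the shift, while its size runs from -1.2 kcal/mol to -0.3 kcal/mol. This step's barrier by the rule is 11.0 kcal/mol less 0.7 kcal/mol, which is 10.3 kcal/mol; the barrier computed in the SMD model of acetonitrile is 10.5 kcal/mol, so that 0.2 kcal/mol lies between the two, inside the margin; had nothing been taken off, 0.5 kcal/mol would lie between the two. On the same geometries the more reliable ωB97M-V/def2-TZVP puts this step's gas-phase barrier 9.2 kcal/mol higher than B3LYP-D3(BJ)/def2-SVP does.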